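Exam question: follow this step from its reactant end to its product end, and state where the transition state lies, how high the barrier is and how the changing bonds move relative to each other.

The answer starts at the reactant end, where all the bonds stand as drawn on the left. The step as drawn is `COC(=O)c1c[c:8](=[O:4])[nH:1]cn1.[OH2:3]>>COC(=O)c1c[c:8]([OH:4])[n:1]cn1.[OH2:3]`. As drawn, from left to right, this step is a tautomerisation by a 1,3-proton shift over one relay molecule.

On the left, the ring has six atoms, two of them nitrogen, and carries an ester group. C8 is a ring atom and bears O4 as a carbonyl oxygen. N1, the ring neighbour of C8, bears H1. The second reactant is a water molecule, whose oxygen O3 bears H3 and one further hydrogen. On the right, the former H1 sits on O3, the former H3 sits on O4, and N1 bears no hydrogen. The oxygen O3 thus gives up one hydrogen and receives another, and the relay molecule comes out as water again. Two bonds form, H1-O3 and O4-H3, and two break, H1-N1 and O3-H3. C8-O4 drops to a single bond.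

Two conventions apply from here on: the level is B3LYP-D3(BJ)/ma-def2-SVP (with p functions on hydrogen) in a conductor-like polarizable continuum model of water and the energies are given in electronic energy, unless something else is named; a barrier is counted from the complex of the two partners; the geometries were optimised in that medium too. The charges are IAO charges and the bond orders are of Wiberg's kind, in the IAO basis.

The atoms to watch along the path are H1 and H3, with the bonds that join them to N1, O3 and O4. The point at 50% of the stretch of the path in which the bonds change has an electronic energy at B3LYP-D3(BJ)/ma-def2-SVP (with p functions on hydrogen) in a conductor-like polarizable continuum model of water of 15.2 kcal/mol above the complex of the two partners, with 1.15 Å for H1-O3 (bond order 0.48), 1.42 Å for O4-H3 (0.28), 1.39 Å for H1-N1 (0.39), 1.08 Å for O3-H3 (0.58). Where does the transition state lie? The transition state lies at 52% of the stretch of the path in which the bonds change. How high is the barrier? The climb comes out as a 15.3 kcal/mol barrier in electronic energy above the complex of the two partners at B3LYP-D3(BJ)/ma-def2-SVP (with p functions on hydrogen) in a conductor-like polarizable continuum model of water. Beside it stands a 16.3 kcal/mol barrier in electronic energy above the complex of the two partners at ωB97M-V/def2-TZVP//B3LYP-D3(BJ)/ma-def2-SVP (with p functions on hydrogen) in a conductor-like polarizable continuum model of water. How far have the four bonds gone at that saddle point? At the transition state the four forming and breaking bonds stand, on average, at 49% of their change in bond order; under 40% counts as early and over 60% as late, so it is central; the per cent of the stretch measures something else, the place on the way.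

Do the bonds change together or one after the other? Along the path H1-O3 and H1-N1 change together, and along the path O4-H3 and O3-H3 change together. For the two bonds that break, H1-N1 is half changed at 47% of the stretch of the path in which the bonds change, and O3-H3 is half changed at 58% of that stretch. The path has a single stage.

The bonds to look at next are H1-N1 and O3-H3, the two that break. The point at 99% of the stretch of the path in which the bonds change has an electronic energy at B3LYP-D3(BJ)/ma-def2-SVP (with p functions on hydrogen) in a conductor-like polarizable continuum model of water of 6.0 kcal/mol above the complex of the two partners, with 0.99 Å for H1-O3 (bond order 0.73), 1.01 Å for O4-H3 (0.69), 1.77 Å for H1-N1 (0.14), 1.63 Å for O3-H3 (0.16). For the whole step, the calculation gives a reaction energy of 5.2 kcal/mol in electronic energy between the minima at the two ends of the path at B3LYP-D3(BJ)/ma-def2-SVP (with p functions on hydrogen) in a conductor-like polarizable continuum model of water.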